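I start with the drawing. `COc1ccc(/[N:8]=[C:1](\C)[CH-:5][N+:2]#[C:4]C)cc1>>COc1ccc(-[n:8]2[c:4](C)[n:2][cH:5][c:1]2C)cc1` N8 carries an aryl ring, and that ring has a methoxy group para to N8. N8 is doubly bonded to C1. C1 carries a methyl group and is joined to C5. C5 carries one hydrogen and the formal negative charge. N2 stands next to C5 and carries the formal positive charge. N2 is triply bonded to C4, and C4 carries a methyl group. The chain runs N8, C1, C5, N2, C4, and its two ends are the atoms that have to meet.

I commit to the new bond: C4-N8 forms. In the same step, C1-N8 drops to a single bond, N2-C4 drops to a double bond and C5-C1 rises to a double bond. The drawn product holds a five-membered ring with two nitrogens in it.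

As drawn, from left to right, this step is a ring closure of a C-imidoyl nitrile ylide to an imidazole.

Now the open questions. How high is the barrier on the way to that ring? Does the number move when I change the level of theory? Does it move when I change the medium? Where does the step end?

I need an energy now, and I fix the convention: what follows is electronic energy at ωB97M-V/def2-TZVP on geometries from B3LYP-D3(BJ)/def2-SVP in the gas phase wherever nothing else is named, with each barrier counted from the minimum at the reactant end of the path. C4 reaches N8 over a 0.9 kcal/mol barrier in electronic energy above the minimum at the reactant end of the path at ωB97M-V/def2-TZVP//B3LYP-D3(BJ)/def2-SVP in the gas phase.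

Next I hold the structures still and change only the level. Keeping the structures of the saddle point and of the minima on both sides as B3LYP-D3(BJ)/def2-SVP gave them, the barrier in electronic energy above the minimum at the reactant end of the path in the gas phase is 1.3 kcal/mol at B3LYP-D3(BJ)/def2-SVP, 1.3 kcal/mol at ωB97X-D/6-311+G(d,p), 1.6 kcal/mol at ωB97X-D/def2-TZVP and 0.9 kcal/mol at ωB97M-V/def2-TZVP.

I take the level of the geometries as my reference and go through the shifts one at a time. Set against B3LYP-D3(BJ)/def2-SVP, ωB97X-D/6-311+G(d,p)//B3LYP-D3(BJ)/def2-SVP moves the barrier, counted from the minimum at the reactant end of the path, by 0.0 kcal/mol, which counts as about the same, both in electronic energy in the gas phase. I keep that reference and take the next one. Set against B3LYP-D3(BJ)/def2-SVP, ωB97X-D/def2-TZVP//B3LYP-D3(BJ)/def2-SVP moves the barrier, counted from the minimum at the reactant end of the path, by 0.4 kcal/mol, which counts as about the same, both in electronic energy in the gas phase.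

The medium comes last, and four shifts remain. Going from the gas phase to a conductor-like polarizable continuum model of acetonitrile at B3LYP-D3(BJ)/def2-SVP, in electronic energy, raises the barrier, counted from the minimum at the reactant end of the path, by 1.1 kcal/mol. I stay on this line and take the second shift. Going from the gas phase to the SMD (solvation model based on density) continuum model of acetonitrile at B3LYP-D3(BJ)/def2-SVP, in electronic energy, raises the barrier, counted from the minimum at the reactant end of the path, by 1.1 kcal/mol. Then comes the third shift. Going from the gas phase to a conductor-like polarizable continuum model of toluene at B3LYP-D3(BJ)/def2-SVP, in electronic energy, moves the barrier, counted from the minimum at the reactant end of the path, by 0.6 kcal/mol, which counts as about the same. One shift remains. Going from the gas phase to the SMD (solvation model based on density) continuum model of toluene at B3LYP-D3(BJ)/def2-SVP, in electronic energy, moves the barrier, counted from the minimum at the reactant end of the path, by 0.6 kcal/mol, which counts as about the same.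

That leaves the end of the step, where the ring stands complete. The step ends with a reaction energy in electronic energy between the minima at the two ends of the path at B3LYP-D3(BJ)/def2-SVP in the gas phase that comes to -58.4 kcal/mol. The same minima give a reaction energy in electronic energy between the minima at the two ends of the path at ωB97M-V/def2-TZVP//B3LYP-D3(BJ)/def2-SVP in the gas phase that comes to -65.9 kcal/mol.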